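Look at this step with me before any number appears: `CN(CC(=O)O)NC(=O)C[C@H](CCN)[NH2+:9][C@@:4](C)(Oc1ccccc1)[O-:6].c1cc[nH:8]c(=[O:1])c1>>CN(CC(=O)O)NC(=O)C[C@H](CCN)[NH:9][C@@:4](C)(Oc1ccccc1)[OH:6].c1cc[n:8]c([OH:1])c1`. The forecaster's first thought was that the pyridone should work as a shuttle for two protons. The drawing shows a proton relay via 2-pyridone which converts a zwitterionic tetrahedral adduct into the neutral one.

What can you read off the drawing? In the substrate, C4 carries a methyl group, a phenoxy group, O6 and N9. O6 bears a formal negative charge and N9 a formal positive one, and the two sit on the same carbon. In the pyridone, H8 sits on the ring nitrogen N8, and O1 is the carbonyl oxygen on the ring carbon beside N8. Across the drawing, N9-H9 and N8-H8 break, while O6-H8 and H9-O1 form. In the products both formal charges are gone: O6 carries the former H8, O1 carries the former H9 as a hydroxyl group, and N8 bears no hydrogen.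

So what would you forecast from this alone? The forecaster reasoned that charges so close together would be poorly stabilised. It concluded that neutralising them should make the step strongly downhill. From that the forecaster inferred the height of the barrier.

And the bonds that break? The forecaster judged the alkoxide to be by far the strongest base present. It reasoned that N8-H8 should therefore be stretched beyond a normal length at the transition state. It argued that developing pyridonate character at O1 should pull on H9. That pull should elongate N9-H9 somewhat as well.

Now to the calculation: the zero is the minimum on the reactant side, with gas-phase electronic energy, except where stated; at the start of the path the molecules lie together as a single complex. The origin of energies and structures is a neural network potential, OrbMol v2.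

How high is the step? The calculation finds an 8.9 kcal/mol barrier. The blind guess of 2.5 kcal/mol for the barrier ended up 6.4 kcal/mol too low. Beside it stands a reaction energy that comes to 1.7 kcal/mol between the path's two minima, the products lying together as one complex. At this level and between these minima the step is slightly uphill, so the guess that it would be strongly downhill did not hold. A single starting conformer lies behind the barrier.

What do the bonds look like at the saddle point? GFN2-xTB supplied the bond orders, of Wiberg's kind. On that scale you find a bond order of 0.50 for O6-H8 at the transition state, a bond order of 0.17 for H9-O1 and a bond order of 1.15 for C4-O6. In distances, O6-H8 in the transition state, 1.16 Å, is shorter than H9-O1, 1.52 Å. Those two bonds come to an O6-H8 distance of 0.99 Å in the path's last minimum and an H9-O1 distance of 1.00 Å at the path's product end.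

Turn now to the pair that breaks. For N8-H8 you have a bond order of 0.37 for N8-H8 in the transition state. The optimised structures have an N8-H8 separation of 1.06 Å in the path's first minimum and an N8-H8 distance of 1.34 Å in the transition structure. The guess of 1.30 Å for N8-H8 was 0.04 Å too short.

What about N9-H9? Here you have a bond order of 0.71 for N9-H9. The distances are an N9-H9 distance of 1.03 Å at the path's start and an N9-H9 distance of 1.09 Å in the transition state. The guess of 1.13 Å for N9-H9 lay 0.04 Å too long. The potential imitates ωB97M-V with def2-TZVPD. The energy of the saddle point was lowered by three tenths of a kcal/mol, a correction fitted to DFT on similar steps.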